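Bonds to make and break in `CC[C:9](=[O:7])[CH:8](O)[OH:3]>>CC[CH:9]([OH:7])[C:8](O)=[O:3]`: C9-H8 and O7-H3 form, C8-H8 and O3-H3 break. The steps of one class all share one pattern of changing bonds between the same elements; in this step a carbon-hydrogen bond forms, a hydrogen-oxygen bond forms, a carbon-hydrogen bond breaks, a hydrogen-oxygen bond breaks, a carbon-oxygen single bond becomes a double bond and a carbon-oxygen double bond becomes a single bond; the members are steps that start from one molecule, taken from two public data sets and computed anew. The class takes in which changing bonds share an atom and leaves out all else in a structure; in size the members go up to 10 non-hydrogen atoms.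

The reactant is an open chain of four carbons with a ketone in it. C9 is the ketone carbon: it carries O7 as its carbonyl oxygen, an ethyl group and C8. C8 is the carbon next door, and besides C9 it carries H8, the hydroxyl group O3-H3 and a second hydroxyl group with no label. Note for later: H8 and H3 both start on the C8 end of the molecule and both finish on the C9 end, H8 passing from C8 to C9 and H3 from O3 to O7. C8-O3 rises to a double bond and C9-O7 drops to a single bond. At the saddle point the reacting atoms form a ring of six atoms: C8, H8, C9, O7, H3 and O3. The product is a carboxylic acid with a hydroxyl group on the neighbouring carbon: C8 now bears the carbonyl oxygen O3 beside the unlabelled hydroxyl group, and C9 bears the former H8 and the new hydroxyl group O7-H3 beside the ethyl group.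

On geometries from B3LYP-D3(BJ)/def2-SVP throughout: electronic energies in the gas phase, with barriers from the minimum at the reactant end of the path. The barrier of this step: 39.8 kcal/mol at B3LYP-D3(BJ)/def2-SVP; 42.2 kcal/mol at ωB97M-V/def2-TZVP; the move, +2.4 kcal/mol. The 80 steps of its class computed alike show +3.2 kcal/mol in the median for that change, eight of ten between +1.9 kcal/mol and +5.4 kcal/mol: this step lies inside that span. The barrier at ωB97M-V/def2-TZVP of a next step computed alike is estimated by its barrier at B3LYP-D3(BJ)/def2-SVP with the class's median added, give or take 2.2 kcal/mol: the sum lay that near in eight of ten or more of the steps counted. Two distances for this step: 2.4 kcal/mol between its barriers at B3LYP-D3(BJ)/def2-SVP and at ωB97M-V/def2-TZVP as they stand, 0.8 kcal/mol once the median is added (43.0 kcal/mol): the latter is within the allowance. This step is itself among the 80 steps counted.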